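`CO[C:4]1=[C:3](F)[CH2:6][S:8](=O)(=O)[CH2:9]1>>CO[C:4]([C:3](F)=[CH2:6])=[CH2:9].O=[S:8]=O`

`CO[C:4]1=[C:3](c2ncco2)[CH2:6][S:8](=O)(=O)[CH2:9]1>>CO[C:4]([C:3](c1ncco1)=[CH2:6])=[CH2:9].O=[S:8]=O`

The pair shown is made of two reactions of a single class: from left to right as drawn, a cheletropic loss of sulfur dioxide from a 3-sulfolene to a diene each time.

Notes to self: the fluoro member and the oxazol-2-yl member share one frame, a five-membered ring holding a sulfonyl group, a ring double bond and a methoxy group. Going round the ring: S8 is bonded to the methylene carbons C6 and C9, C6 to C3, C9 to C4, and C3 and C4 carry the double bond, with the methoxy group on C4. That ring is the whole left-hand side of each reaction. The right-hand side holds two molecules each time: an open-chain diene and sulfur dioxide, the same small molecule for both members. What changes, told once for both: C6-S8 and C9-S8 are gone, and S8 stands apart with its two oxygens. C6-C3 rises to a double bond, C4-C9 rises to a double bond, and C3-C4 drops to a single bond. The diene chain runs C6, C3, C4, C9. The one changed group sits on C3: a fluorine atom in the fluoro member, an oxazole ring bound through its carbon between ring nitrogen and ring oxygen in the oxazol-2-yl member. On both sides C3 is itself an atom whose bonds change, and it stands next to C6, one of the two carbons bonded to S8 on the left.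

Gas phase and electronic energy are common to the four reaction energies; the same structures, those optimised at B3LYP-D3(BJ)/def2-SVP, are used at both levels; reaction energies are ranked with their signs, the more negative being the lower, and not ranked at 1.0 kcal/mol or less apart; right-hand side less left-hand side, taken between the separate, relaxed molecules of the two sides: that is either member's reaction energy.

At M06-2X/def2-TZVP, 8.6 kcal/mol is computed as the reaction energy of the fluoro member, 14.4 kcal/mol as that of the oxazol-2-yl member; the two differ by 5.8 kcal/mol, with the fluoro member the lower.

For the reaction energy at ωB97M-V/def2-TZVP the calculation returns 9.5 kcal/mol for the fluoro member and 15.6 kcal/mol for the oxazol-2-yl member, so that the fluoro member lies 6.1 kcal/mol lower.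

The oxazol-2-yl member's reaction energy less the fluoro member's equals the energy of an exchange on paper, in which the oxazol-2-yl member's reaction runs forwards and the fluoro member's backwards.

As the level changes, the fluoro member's reaction energy shifts by +0.9 kcal/mol, the oxazol-2-yl member's by +1.2 kcal/mol; the difference reads +5.8 kcal/mol at M06-2X/def2-TZVP and +6.1 kcal/mol at ωB97M-V/def2-TZVP and so changes by 0.3 kcal/mol.

The count for this class covers 397 pairs built from 293 reactions: a pair's difference changes by a median of 0.2 kcal/mol, against 0.9 kcal/mol for a reaction energy alone, both as sizes; in eight pairs out of ten the change is 0.5 kcal/mol or less; a lower member can be named at M06-2X/def2-TZVP in 300 pairs: at ωB97M-V/def2-TZVP the same member is lower in 285, the other in none, and the call is too close in 15; that count includes this pair.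

Given a further pair from this class, carry the difference at M06-2X/def2-TZVP over unchanged; eight times out of ten the difference at ωB97M-V/def2-TZVP lies within 0.5 kcal/mol of that; in 285 of the 300 ranked pairs the lower member stays the same; single reaction energies are shifted at least twice as much, 0.9 kcal/mol against 0.2 kcal/mol in the median; whether either level is right in itself, these counts do not say.

The rule, applied to this pair, misses by 0.3 kcal/mol, within the 0.5 kcal/mol allowed; at M06-2X/def2-TZVP as at ωB97M-V/def2-TZVP, the lower reaction energy belongs to the fluoro member.

How often such an estimate holds was counted on some computed cases of the class; for further cases it may hold less often.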